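`Cc1ccc[c:10]2c1[c:7]([C:6](=[O:9])[O-:3])[n:4][o:2]2`

Two bonds have to break in this step, C6-C7 and N4-O2, and you can find both in the reaction as drawn: `Cc1ccc[c:10]2c1[c:7]([C:6](=[O:9])[O-:3])[n:4][o:2]2>>Cc1ccc[c:10]([O-:2])c1[C:7]#[N:4].[C:6](=[O:9])=[O:3]`. None has to form between atoms that were apart. As drawn, from left to right, this step is a Kemp decarboxylation, in which a 1,2-benzisoxazole-3-carboxylate loses carbon dioxide in one step as the N-O bond breaks.

Read the left side with me, `Cc1ccc[c:10]2c1[c:7]([C:6](=[O:9])[O-:3])[n:4][o:2]2`. You have a benzene ring with a methyl group on it, and fused to that ring a five-membered ring made of C10, O2, N4, C7 and one unlabelled ring-fusion carbon. That unlabelled carbon stands between C7 and the carbon that bears the methyl group. O2 is bonded to C10 and to N4. C7 carries the carboxylate group: C6 with O9 and O3, and the negative charge is drawn on O3. Both breaking bonds touch the five-membered ring: N4-O2 lies in it, and C6-C7 joins it to the carboxylate group. C7 and N4 are neighbours in that ring, so the link between those two atoms stands between the breaking bonds.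

Now the right side, where you have two species. C6, O3 and O9 make up carbon dioxide, `[O:9]=[C:6]=[O:3]`. The other species, `Cc1ccc[c:10]([O-:2])c1[C:7]#[N:4]`, keeps the benzene ring and the methyl group, and the five-membered ring is gone. C7 and N4 form a cyano group on the former ring-fusion carbon, and O2 stands on C10. The negative charge is drawn on O3 on the left and on O2 on the right.

You need two conventions for the path. Unless something else is named, an energy here is an electronic energy at B3LYP-D3(BJ)/ma-def2-SVP (with p functions on hydrogen) in a conductor-like polarizable continuum model of acetonitrile, and a barrier is counted from the minimum at the reactant end of the path; the geometries were optimised in that medium too. Also, by bond order is meant the Wiberg bond order in the IAO basis. The path runs in one stage.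

Put your eye on C6-C7 and N4-O2, and on the energy beside them. At 49% of the stretch of the path in which the bonds change the electronic energy at B3LYP-D3(BJ)/ma-def2-SVP (with p functions on hydrogen) in a conductor-like polarizable continuum model of acetonitrile is 21.2 kcal/mol above the minimum at the reactant end of the path, with C6-C7 at 1.82 Å (bond order 0.52), N4-O2 at 2.06 Å (0.41). Where does the transition state lie? The transition state lies at 54% of the stretch of the path in which the bonds change. How high is it? The calculation gives a barrier of 21.4 kcal/mol in electronic energy above the minimum at the reactant end of the path at B3LYP-D3(BJ)/ma-def2-SVP (with p functions on hydrogen) in a conductor-like polarizable continuum model of acetonitrile. Beside that stands a barrier of 27.6 kcal/mol in electronic energy above the minimum at the reactant end of the path at ωB97M-V/def2-TZVP//B3LYP-D3(BJ)/ma-def2-SVP (with p functions on hydrogen) in a conductor-like polarizable continuum model of acetonitrile. How far have the two breaking bonds changed there? The two breaking bonds have made 57% of their change in bond order at the transition state, on average: by that measure (under 40% early, over 60% late) it is central; where it lies on the way, in per cent of the stretch, is another measure.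

On the other side of the saddle point, turn again to C6-C7 and N4-O2. At 75% of the stretch of the path in which the bonds change the electronic energy at B3LYP-D3(BJ)/ma-def2-SVP (with p functions on hydrogen) in a conductor-like polarizable continuum model of acetonitrile is 16.8 kcal/mol above the minimum at the reactant end of the path, with C6-C7 at 2.07 Å (bond order 0.21), N4-O2 at 2.28 Å (0.14). The point at 75% of that stretch is not the path's end: its energy stands 39.7 kcal/mol above the minimum at the product end of the path. For the whole step, you have a reaction energy of -22.9 kcal/mol in electronic energy between the minima at the two ends of the path at B3LYP-D3(BJ)/ma-def2-SVP (with p functions on hydrogen) in a conductor-like polarizable continuum model of acetonitrile.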